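The ring of atoms in which the bonds change comes from this reaction: `CC[C:5]1=[CH:3][CH:2]=[CH:8]C1.C[CH:7]=[O:1]>>CC[C@@:5]12C[C@@H:8]([CH:2]=[CH:3]1)[O:1][C@@H:7]2C`. As drawn, from left to right, this step is a hetero-Diels-Alder reaction of a diene with a heterodienophile. The diene `CC[C:5]1=[CH:3][CH:2]=[CH:8]C1` is a cyclopentadiene with its double bonds at C5-C3 and C2-C8, and a methylene carbon closes its ring between C5 and C8. C5 carries an ethyl group and no hydrogen; C8 carries one hydrogen. The heterodienophile `C[CH:7]=[O:1]` is acetaldehyde: C7 bears a methyl group and a hydrogen and is double-bonded to O1. At the saddle point the reacting atoms C5, C3, C2, C8, O1 and C7 form a ring of six, and the shape is exo, with methyl as the reference group. C5-C7 forms between the ethyl-bearing end of the diene and the carbonyl carbon. C8-O1 forms between the other end of the diene and the carbonyl oxygen. C5-C3 drops to a single bond, C2-C8 drops to a single bond, C7-O1 drops to a single bond, and C3-C2 rises to a double bond. The product is a bridged bicycle with C5 and C8 as bridgeheads, linked by the methylene carbon, by C3-C2 and by C7-O1; C5 now has four carbon neighbours, and C8 bears O1 beside its hydrogen. The two barriers are taken from the separated molecules; one level serves throughout, B3LYP-D3(BJ)/def2-SVP in the gas phase, for geometries and harmonic frequencies too; in this class two molecules meet at the saddle point. To the electronic barrier is added the change in zero-point energy, the energy that a molecule's vibrations keep even at absolute zero. The electronic barrier of this step, 20.0 kcal/mol, becomes 22.6 kcal/mol with zero-point energy: the correction amounts to +2.6 kcal/mol. The class is counted over 630 steps: their median correction is +2.0 kcal/mol, and four in five of them fall between +1.4 kcal/mol and +2.5 kcal/mol; the step told here lies over that range. To estimate a further step of this class, add 2.0 kcal/mol to its electronic barrier and expect to be within 0.6 kcal/mol, as for at least four in five counted steps. Here: 20.0 kcal/mol plus 2.0 kcal/mol makes 22.0 kcal/mol, against 22.6 kcal/mol computed: 0.6 kcal/mol apart, inside the margin; the margin is the longer of that range's two sides from the median, so a step beyond the end nearer the median can still lie inside it.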